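Both reactions start from a five-membered ring of one sulfur, one nitrogen, one oxygen and two carbon atoms, with a second oxygen outside the ring on one of the carbons. Both also undergo the same drawn change, here for the 4-chlorophenyl member: `O=[c:9]1[o:6][c:7](-c2ccc(Cl)cc2)[n:3][s:2]1>>O=[C:9]=[O:6].Clc1ccc([C:7]#[N+:3][S-:2])cc1`. Around the ring the atoms run S2, N3, C7, O6, C9, and C9 carries the outer oxygen. Two bonds break, C7-O6 and S2-C9. Carbon dioxide leaves with C9 and O6, and C7, N3 and S2 remain as a chain, drawn with a triple bond between C7 and N3, a positive charge on N3 and a negative charge on S2. The one change lies on C7. One member carries 4-chlorophenyl on C7, the other 3-nitrophenyl, as in `O=[c:9]1[o:6][c:7](-c2cccc([N+](=O)[O-])c2)[n:3][s:2]1`. C7 is a reacting atom: C7-O6 breaks there. O6 and N3 stand next to it, while S2 and C9 are each two bonds away. On the aryl ring the chlorine stands para to the link with C7, the nitro group meta. What does this exchange on C7 do to the barrier? Does the bond at C7 or the bond at the other end of the ring come further at the transition state, and is the answer the same in both members? Where does each step end? For the energies that answer these questions, energies are given in electronic energy at ωB97M-V/def2-TZVP//B3LYP-D3(BJ)/def2-SVP in the gas phase, unless something else is named, and a barrier is counted from the reactant at its lowest located minimum. In the calculation, from the 4-chlorophenyl member to the 3-nitrophenyl member the barrier in electronic energy above the reactant at its lowest located minimum at ωB97M-V/def2-TZVP//B3LYP-D3(BJ)/def2-SVP in the gas phase goes up by 1.3 kcal/mol, from 42.0 kcal/mol to 43.3 kcal/mol. The bond to ask about next is C7-O6, the one that breaks at the atom carrying the group, and then S2-C9. As a measure of how far each has come, bond orders are Wiberg bond orders in the IAO basis, at B3LYP-D3(BJ)/def2-SVP. C7-O6 is further along than S2-C9 at the transition state of the 4-chlorophenyl member, and at the transition state of the 3-nitrophenyl member, C7-O6 is further along than S2-C9. How do the two saddle points compare in distances, progress and evenness? The two members are about the same in the C7-O6 distance, the S2-C9 distance, the mean share of their change in bond order that the two breaking bonds have made and the synchronicity, all at the transition state. And where on the path do they lie? The transition state is late in both members. Each step ends in carbon dioxide and the chain molecule, and for these two sides the reaction energy in electronic energy between the separate, relaxed molecules of the two sides at ωB97M-V/def2-TZVP//B3LYP-D3(BJ)/def2-SVP in the gas phase for the 4-chlorophenyl member, 22.3 kcal/mol, and that for the 3-nitrophenyl member, 23.1 kcal/mol, are about the same. For a second look at the two barriers, the barrier in electronic energy above the reactant at its lowest located minimum at B3LYP-D3(BJ)/def2-SVP in the gas phase for the 4-chlorophenyl member, 34.2 kcal/mol, and that for the 3-nitrophenyl member, 35.2 kcal/mol, are about the same.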